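We have three bonds to deal with in `CO[Si:5]C.CC(C)[SiH:1](C)C>>CO[Si@H:5](C)[Si:1](C)(C)C(C)C`: Si5-Si1 forms, Si5-H1 forms, and Si1-H1 breaks. The step drawn here, read from left to right, is an insertion of a silylene into the Si-H bond of a hydrosilane. Reading the left side, Si5 carries a methoxy group and a methyl group and nothing else, while Si1 carries an isopropyl group, two methyl groups and H1. On the right, Si5 holds those two groups as well as Si1 and the former H1, and the two molecules have become one.

Let us put two questions on the board. How high is the saddle point between these two sides? And when we say "the barrier" of this one saddle point, which number do we mean, and how far apart do the candidates stand?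

We need a common footing: unless something else is named, barriers are counted from the separated molecules and given in electronic energy, in the gas phase, at ωB97M-V/def2-TZVP//B3LYP-D3(BJ)/def2-SVP. On that footing the calculation arrives at a barrier of 6.3 kcal/mol at ωB97M-V/def2-TZVP//B3LYP-D3(BJ)/def2-SVP in the gas phase, in electronic energy, above the separated molecules.

That is our starting value, the bare electronic energy. Now we walk along the kinds of energy, one at a time, and the saddle point is the same throughout. Our next entry on the board is a barrier of 7.2 kcal/mol at ωB97M-V/def2-TZVP//B3LYP-D3(BJ)/def2-SVP in the gas phase, in electronic energy with zero-point energy, above the separated molecules. At B3LYP-D3(BJ)/def2-SVP in the gas phase, electronic energy with zero-point energy in place of electronic energy moves the barrier, counted from the separated molecules, by 0.9 kcal/mol: the two values count as about the same. Beside it we write a barrier of 6.8 kcal/mol at ωB97M-V/def2-TZVP//B3LYP-D3(BJ)/def2-SVP in the gas phase, in enthalpy, above the separated molecules. At B3LYP-D3(BJ)/def2-SVP in the gas phase, enthalpy in place of electronic energy moves the barrier, counted from the separated molecules, by 0.5 kcal/mol: the two values count as about the same.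

Now we turn to free energy, still with every vibration treated in the plain way. The board gets a barrier of 20.2 kcal/mol at ωB97M-V/def2-TZVP//B3LYP-D3(BJ)/def2-SVP in the gas phase, in free energy (harmonic, 1 atm), above the separated molecules. At B3LYP-D3(BJ)/def2-SVP in the gas phase, free energy (harmonic, 1 atm) in place of electronic energy raises the barrier, counted from the separated molecules, by 13.9 kcal/mol.

The soft vibrations deserve a second look. The treatment of low modes after Grimme places each vibration's entropy between that of a harmonic oscillator and that of a free rotor, nearer the rotor the softer the vibration is, and it leaves zero-point energy and enthalpy harmonic. With that treatment we note a barrier of 20.6 kcal/mol at ωB97M-V/def2-TZVP//B3LYP-D3(BJ)/def2-SVP in the gas phase, in free energy (low modes after Grimme, 1 atm), above the separated molecules.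

One choice remains on our list, the standard state. For the plain vibrations we now have a barrier of 18.3 kcal/mol at ωB97M-V/def2-TZVP//B3LYP-D3(BJ)/def2-SVP in the gas phase, in free energy (harmonic, 1 M), above the separated molecules. For the treated low modes we have a barrier of 18.7 kcal/mol at ωB97M-V/def2-TZVP//B3LYP-D3(BJ)/def2-SVP in the gas phase, in free energy (low modes after Grimme, 1 M), above the separated molecules.

Where does the step lead? The path ends at `CO[Si@H:5](C)[Si:1](C)(C)C(C)C`, the single molecule with Si5 bonded to both Si1 and the former H1. We record a -33.7 kcal/mol reaction energy at ωB97M-V/def2-TZVP//B3LYP-D3(BJ)/def2-SVP in the gas phase, in electronic energy, between the minima at the two ends of the path. We also record a -34.6 kcal/mol reaction energy at B3LYP-D3(BJ)/def2-SVP in the gas phase, in electronic energy, between the minima at the two ends of the path.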